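`C[S@:8](=O)[O:3][CH2:9][C:2](c1cccc(C#N)c1)=[CH2:6]`

Start with the structures, and look at what sits on the reacting atoms. Sulfur S8 carries a methyl group and a doubly bonded oxygen, and through O3 it is tied to the methylene carbon C9. C9 is bonded to C2. C2 carries a benzene ring and has a double bond to the methylene end C6. The cyano group sits on that ring, on none of the reacting atoms.

Here is the whole step as drawn: `C[S@:8](=O)[O:3][CH2:9][C:2](c1cccc(C#N)c1)=[CH2:6]>>C[S@@:8](=O)([CH2:6][C:2](c1cccc(C#N)c1)=[CH2:9])=[O:3]`

As drawn, from left to right, this step is a [2,3] rearrangement of an allyl sulfinate to an allyl sulfone.

Read across the arrow and you can see which bonds are at stake. The new bond C6-S8 forms, and C9-O3 breaks. In the drawing, C2-C9 rises to a double bond, C6-C2 drops to a single bond, and O3-S8 rises to a double bond. S8 ends up bearing the methyl group, two doubly bonded oxygens and C6. So you have the atoms from the drawing alone. What is still open is how the energy runs and how the bonds move along the way.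

Two conventions first. For everything below, energies are given in electronic energy at B3LYP-D3(BJ)/def2-SVP in the gas phase, unless something else is named, and a barrier is counted from the minimum at the reactant end of the path. In the same way, the bond orders are of Wiberg's kind, in the IAO basis.

Now walk the path, and keep your eye on the atoms C6, S8, C9 and O3. At 3% of the stretch of the path in which the bonds change the electronic energy at B3LYP-D3(BJ)/def2-SVP in the gas phase is 19.2 kcal/mol above the minimum at the reactant end of the path, with C6-S8 at 2.70 Å (bond order 0.04), C9-O3 at 1.54 Å (0.87).

How high does the path go? The climb comes out as a barrier of 35.3 kcal/mol in electronic energy above the minimum at the reactant end of the path at B3LYP-D3(BJ)/def2-SVP in the gas phase. Beside it stands a barrier of 36.0 kcal/mol in electronic energy above the minimum at the reactant end of the path at ωB97M-V/def2-TZVP//B3LYP-D3(BJ)/def2-SVP in the gas phase.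

Where does the transition state lie? The transition state comes at 36% of the stretch of the path in which the bonds change. Which bond has come further there? C9-O3 is further along than C6-S8 at the transition state. How far have the two come by then, counted in bond order? The two forming and breaking bonds have made 46% of their change in bond order at the transition state, on average: by that measure (under 40% early, over 60% late) it is central; where it lies on the way, in per cent of the stretch, is another measure.

And do C6-S8 and C9-O3 change together, or one after the other? Along the path C9-O3 changes before C6-S8. At which point of the stretch is C9-O3 half changed? C9-O3 is half changed at 30% of the stretch of the path in which the bonds change. And C6-S8? C6-S8 is half changed at 55% of that stretch.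

The path has a single stage.

Turn now to the new bond between C6 and S8, and to C9-O3. At 100% of the stretch of the path in which the bonds change the electronic energy at B3LYP-D3(BJ)/def2-SVP in the gas phase is 12.6 kcal/mol above the minimum at the reactant end of the path, with C6-S8 at 1.95 Å (bond order 0.68), C9-O3 at 2.66 Å (0.03). Note that at 100% of that stretch the path is not yet at its end: the energy there lies 9.4 kcal/mol above the minimum at the product end of the path. The step comes with a 3.2 kcal/mol reaction energy in electronic energy between the minima at the two ends of the path at B3LYP-D3(BJ)/def2-SVP in the gas phase. The def2-SVP basis is too small for the bonds of oxidised sulfur. This step's reaction energy is better taken from ωB97M-V/def2-TZVP, which on the same geometries gives -11.2 kcal/mol. In electronic energy the step is therefore downhill, not uphill.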